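`C[C:4](C)=[C:5]=O.C[C:1]#[C:8]C#N`

Two new bonds have to be made here, C4-C1 and C5-C8, and you can find both ends of each in the drawing: `C[C:4](C)=[C:5]=O.C[C:1]#[C:8]C#N>>C[C:4]1(C)[C:5](=O)[C:8](C#N)=[C:1]1C`. As drawn, from left to right, this step is a [2+2] cycloaddition of a ketene with an alkyne to a cyclobutenone.

What do you have on the left? Two separate molecules. The ketene is `C[C:4](C)=[C:5]=O`, a chain of C4, C5 and oxygen joined by two double bonds. The alkyne is `C[C:1]#[C:8]C#N`, with a triple bond joining C1 to C8. And on the right? One molecule, `C[C:1]1=[C:8](C#N)[C:5](=O)[C:4]1(C)C`, whose ring has four atoms, in the order C4, C5, C8, C1.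

Where do the ends of the new bonds come from? C4 and C5 belong to the ketene, C1 and C8 to the alkyne, so each new bond joins one molecule to the other. What sits on those atoms? C4-C1 links the carbon with two methyl groups to the carbon with one methyl group. C5-C8 links the carbon that bears oxygen to the carbon that bears the cyano group.

Which of the old bonds change? C4-C5, double on the left, drops to a single bond. C8-C1, triple on the left, is a double bond on the right. Is any bond gone altogether? No, none of the links between atoms disappears.

Each reaction energy is taken between the separate, relaxed molecules of the two sides; one set of geometries, optimised at B3LYP-D3(BJ)/def2-SVP, serves both levels; the comparison is of electronic energies in the gas phase. From B3LYP-D3(BJ)/def2-SVP to ωB97M-V/def2-TZVP this step's reaction energy goes from -44.3 kcal/mol to -45.0 kcal/mol: a shift of -0.7 kcal/mol. Among the 76 steps counted for this class, shifts run from +0.3 kcal/mol to +3.5 kcal/mol in eight cases of ten, with a median of +2.2 kcal/mol; this step, one of those counted, lies under that span. Given a further step of the class, its reaction energy at B3LYP-D3(BJ)/def2-SVP plus 2.2 kcal/mol stands for the one at ωB97M-V/def2-TZVP, give or take 1.9 kcal/mol, as far as that span reaches from the median; it is the shift's spread that the margin measures: how near either level comes to the true value is another matter. For this step the rule yields -44.3 kcal/mol plus 2.2 kcal/mol, that is -42.1 kcal/mol; at ωB97M-V/def2-TZVP the calculation gives -45.0 kcal/mol; the two values lie 2.9 kcal/mol apart, outside the margin.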